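Six atoms form the ring in which the bonds change at the saddle point of this step: `Br[c:2]1[cH:8][cH:7]o[cH:5]1.O=C/[CH:6]=[CH:9]/c1ccco1>>O=C[C@@H:6]1[C@H:7]2O[C@H:5]([C:2](Br)=[CH:8]2)[C@H:9]1c1ccco1`. The ring runs C2, C8, C7, C6, C9, C5 and back to C2. The step drawn here, read from left to right, is a Diels-Alder reaction.

Which bonds have to change? In the bromofuran, C2 carries the bromine, and C5 and C7 are the two carbons bonded to the ring oxygen. In the other molecule, C6 carries the formyl group and C9 the furan ring. C7-C6 and C5-C9 form, and the oxygen then bridges C5 and C7. C6-C9, C2-C5 and C7-C8 each drop to a single bond, while C8-C2 rises to a double bond.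

Where do the structures come from? The saddle point, endo and with the formyl group s-cis to the reacting C6-C9 double bond, and the minima on both sides were optimised at B3LYP-D3(BJ)/def2-SVP in gas phase. Every other level here is a single point on those geometries.

How high is the barrier? For the energies, here the level is B3LYP-D3(BJ)/def2-SVP in the gas phase, energies are told in electronic energy and a barrier is measured from the separated molecules, save where something else is named. The calculation gives a barrier that comes to 17.9 kcal/mol in electronic energy above the separated molecules at B3LYP-D3(BJ)/def2-SVP in the gas phase.

What does another basis set give on the same structures? The single point with the same functional yields a barrier that comes to 17.3 kcal/mol in electronic energy above the separated molecules at B3LYP-D3(BJ)/6-31G(d)//B3LYP-D3(BJ)/def2-SVP in the gas phase.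

And two levels that differ in both functional and basis set? The first of them yields a barrier that comes to 20.9 kcal/mol in electronic energy above the separated molecules at M06-2X/def2-TZVP//B3LYP-D3(BJ)/def2-SVP in the gas phase. The second brings a barrier that comes to 19.7 kcal/mol in electronic energy above the separated molecules at ωB97M-V/def2-TZVP//B3LYP-D3(BJ)/def2-SVP in the gas phase.

What separates the two sides of the step? The level of the geometry assigns a -2.3 kcal/mol reaction energy in electronic energy between the separate, relaxed molecules of the two sides at B3LYP-D3(BJ)/def2-SVP in the gas phase. The single point with the other basis set assigns a -4.1 kcal/mol reaction energy in electronic energy between the separate, relaxed molecules of the two sides at B3LYP-D3(BJ)/6-31G(d)//B3LYP-D3(BJ)/def2-SVP in the gas phase. The next level has a -4.3 kcal/mol reaction energy in electronic energy between the separate, relaxed molecules of the two sides at M06-2X/def2-TZVP//B3LYP-D3(BJ)/def2-SVP in the gas phase. The last one has a -9.2 kcal/mol reaction energy in electronic energy between the separate, relaxed molecules of the two sides at ωB97M-V/def2-TZVP//B3LYP-D3(BJ)/def2-SVP in the gas phase.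

How far does each barrier lie from the value at the level of the geometry? Taking the levels in the same order, from B3LYP-D3(BJ)/def2-SVP to B3LYP-D3(BJ)/6-31G(d)//B3LYP-D3(BJ)/def2-SVP the barrier, counted from the separated molecules, moves by 0.6 kcal/mol: the two values count as about the same; both barriers are in electronic energy in the gas phase. For the next level, from B3LYP-D3(BJ)/def2-SVP to M06-2X/def2-TZVP//B3LYP-D3(BJ)/def2-SVP the barrier, counted from the separated molecules, rises by 3.0 kcal/mol; both barriers are in electronic energy in the gas phase. For the last, from B3LYP-D3(BJ)/def2-SVP to ωB97M-V/def2-TZVP//B3LYP-D3(BJ)/def2-SVP the barrier, counted from the separated molecules, rises by 1.8 kcal/mol; both barriers are in electronic energy in the gas phase.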